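For the step `C[C:6](C[CH:1](O)[OH:7])=[C:4](N)N>>C[C:6]1([C:4](N)(N)[OH:7])C[CH:1]1O`, state which bonds change, how the path runs and how high its barrier is.

C1 carries a hydrogen and two hydroxyl groups, one of them O7, and a methylene group joins it to C6. C6 carries a methyl group and is double-bonded to C4, which carries two amino groups. Two bonds form and one breaks: C1-C6 is a new bond that closes a three-membered ring with the methylene carbon, C4-O7 is a new bond, and C1-O7 breaks. C4-C6 drops to a single bond. C1 keeps its other hydroxyl group, and C4 ends up with two amino groups and a hydroxyl group.

The forecaster reasoned that C6 should be strongly nucleophilic and push into C1 as O7 departs. It thought that a bare hydroxyl leaving group and the tight bridge of O7 between C1 and C4 would weigh against the step. It argued that the two amino groups should partly compensate. The forecaster expected O7 to leave C1 before it would be captured by C4. It pictured a transition state with the new ring largely formed and the old carbon-oxygen bond essentially broken, which would place that transition state late. It concluded that the path would run in two stages, with O7 attaching to C4 only in the second.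

Now to the calculation. What follows is electronic energy at B3LYP-D3(BJ)/def2-SVP in the gas phase wherever nothing else is named, with each barrier counted from the minimum at the reactant end of the path. Bond orders are Wiberg bond orders in the IAO basis.

The atoms to watch on the climb are O7, C1 and C4: 25% into the stretch of the path in which the bonds change, the electronic energy at B3LYP-D3(BJ)/def2-SVP in the gas phase stands at 71.7 kcal/mol above the minimum at the reactant end of the path; C1-C6 is 2.41 Å long (bond order 0.05), C4-O7 is 1.80 Å long (0.38), C1-O7 is 1.88 Å long (0.59).

Where does the transition state lie? The transition state lies at 40% of the stretch of the path in which the bonds change. The blind forecast that the transition state would be late does not hold: judged by how far the bond changes have come at the transition state, 57% on average (under 40% early, over 60% late), the transition state is central; the per cent of the stretch says where it lies on the way, which is another measure.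

How high is the barrier? The calculation gives an 83.4 kcal/mol barrier in electronic energy above the minimum at the reactant end of the path at ωB97M-V/def2-TZVP//B3LYP-D3(BJ)/def2-SVP in the gas phase. The path's own barrier is an 81.6 kcal/mol barrier in electronic energy above the minimum at the reactant end of the path at B3LYP-D3(BJ)/def2-SVP in the gas phase. The blind forecast of 38.0 kcal/mol for the barrier in electronic energy above the minimum at the reactant end of the path at B3LYP-D3(BJ)/def2-SVP in the gas phase was 43.6 kcal/mol too low.

Do the bonds change together or one after the other? Along the path C1-O7 changes before C1-C6, and along the path C1-C6 lags behind C4-O7. In terms of progress, C4-O7 reaches half of its change at 28% of the stretch of the path in which the bonds change, C1-O7 reaches half of its change at 31% of that stretch, and C1-C6 reaches half of its change at 58% of that stretch. On the sequence of the two carbon-oxygen bonds, the blind forecast that C1-O7 would change before C4-O7 along the path stays open: the calculation does not settle it. Regarding the form of the profile, the forecast that the path would run in two stages does not hold: the path runs in one stage.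

On the descent the atoms to read are C1, C6 and O7: 75% into the stretch of the path in which the bonds change, the electronic energy at B3LYP-D3(BJ)/def2-SVP in the gas phase stands at 67.7 kcal/mol above the minimum at the reactant end of the path; C1-C6 is 2.15 Å long (bond order 0.61), C4-O7 is 1.44 Å long (0.90), C1-O7 is 2.54 Å long (0.03). At 75% of that stretch the path is not yet at its end: the energy there lies 51.4 kcal/mol above the minimum at the product end of the path. The step has a reaction energy in electronic energy between the minima at the two ends of the path at B3LYP-D3(BJ)/def2-SVP in the gas phase that comes to 16.3 kcal/mol.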